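I read the drawing. `O=[N+]([O-])/[CH:1]=[CH:8]/[CH:2]=[CH2:4].FC(F)[CH:5]=[O:9]>>O=[N+]([O-])[C@@H:1]1[CH:8]=[CH:2][CH2:4][C@@H:5](C(F)F)[O:9]1`

The nitro group stands directly on C1. C1 is double-bonded to C8, C8 is singly bonded to C2, and C2 is double-bonded to the methylene end C4. In the aldehyde, C5 carries a hydrogen and the difluoromethyl group, and it is double-bonded to O9. So each molecule has its group on a reacting atom: nitro on C1, difluoromethyl on C5.

On the right I count a six-membered ring: C1, C8, C2, C4, C5 and O9. Two bonds form: C4-C5 and C1-O9. C2-C8 rises to a double bond. C4-C2 drops to a single bond. C8-C1 drops to a single bond. C5-O9 drops to a single bond.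

The step drawn here, read from left to right, is a hetero-Diels-Alder reaction of a diene with a heterodienophile.

At the saddle point the reacting atoms form a ring of six atoms, and the shape is exo, with the difluoromethyl group as the reference. I fix the geometry next. The saddle point and the minima on both sides were optimised at B3LYP-D3(BJ)/def2-SVP in the gas phase. Every other level is a single point on those geometries.

How high is the barrier where the geometry was found? What do the two single points give for this same saddle point?

Energies are given in electronic energy at B3LYP-D3(BJ)/def2-SVP in the gas phase and a barrier is counted from the separated molecules, unless something else is named. The calculation gives a 16.7 kcal/mol barrier in electronic energy above the separated molecules at B3LYP-D3(BJ)/def2-SVP in the gas phase. I take the first single point, which comes to a 23.5 kcal/mol barrier in electronic energy above the separated molecules at B3LYP/6-31G(d)//B3LYP-D3(BJ)/def2-SVP in the gas phase. The second single point comes to an 18.0 kcal/mol barrier in electronic energy above the separated molecules at M06-2X/6-31G(d)//B3LYP-D3(BJ)/def2-SVP in the gas phase.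

Now the two ends of the path. For the geometry's own level I have a reaction energy of -37.3 kcal/mol in electronic energy between the separate, relaxed molecules of the two sides at B3LYP-D3(BJ)/def2-SVP in the gas phase. The first single point carries a reaction energy of -29.4 kcal/mol in electronic energy between the separate, relaxed molecules of the two sides at B3LYP/6-31G(d)//B3LYP-D3(BJ)/def2-SVP in the gas phase. The second carries a reaction energy of -44.3 kcal/mol in electronic energy between the separate, relaxed molecules of the two sides at M06-2X/6-31G(d)//B3LYP-D3(BJ)/def2-SVP in the gas phase.

How far does each single point stand from the geometry's own barrier? I take them in the same order. Set against B3LYP-D3(BJ)/def2-SVP, B3LYP/6-31G(d)//B3LYP-D3(BJ)/def2-SVP raises the barrier, counted from the separated molecules, by 6.8 kcal/mol; both barriers are in electronic energy in the gas phase. Then the second one: set against B3LYP-D3(BJ)/def2-SVP, M06-2X/6-31G(d)//B3LYP-D3(BJ)/def2-SVP raises the barrier, counted from the separated molecules, by 1.3 kcal/mol; both barriers are in electronic energy in the gas phase.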